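Start with the drawing and take nothing else on trust. The molecule `[O-:2][O+:6]=[C:5](C1CCC1)C1CCC1` holds two rings, of four carbon atoms each. Both rings sit on C5, which is doubly bonded to O6; O6 bears the formal positive charge and is bonded to O2, which bears the formal negative charge. The other reactant, `[OH2:4]`, offers O4 and its hydrogen H4. The step as drawn is `C1CC([C:5](C2CCC2)=[O+:6][O-:2])C1.[OH2:4]>>C1CC([C:5](C2CCC2)([O:6][OH:2])[OH:4])C1`. As drawn, from left to right, this step is an addition of the O-H bond of a single water or alcohol molecule across a carbonyl oxide, computed in the gas phase.

In the product, `[OH:2][O:6][C:5]([OH:4])(C1CCC1)C1CCC1`, O4 and O6 both sit on C5, O4 as a hydroxyl group and O6 in a chain that runs on to O2 and H4. C5-O4 forms, O2-H4 forms, O4-H4 breaks, and C5-O6 drops to a single bond. H4 starts on O4 and ends on O2, the terminal oxygen of the chain. The drawing settles which atoms end up joined; the heights and the timing it leaves open.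

For all the energies below, barriers are counted from the complex of the two partners; unless something else is named they are given in electronic energy, in the gas phase, at B3LYP-D3(BJ)/def2-SVP. Likewise, the bond orders are of Wiberg's kind, in the IAO basis and the charges are IAO charges.

Where does the transition state lie? The transition state is reached at 32% of the stretch of the path in which the bonds change. What do C5-O4, O2-H4 and O4-H4 look like there? 32% into the stretch of the path in which the bonds change, the electronic energy at B3LYP-D3(BJ)/def2-SVP in the gas phase stands at 9.0 kcal/mol above the complex of the two partners; C5-O4 is 2.02 Å long (bond order 0.32), O2-H4 is 1.40 Å long (0.32), O4-H4 is 1.10 Å long (0.58).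

How high is the climb? The calculation gives a barrier above the complex of the two partners, in electronic energy at B3LYP-D3(BJ)/def2-SVP in the gas phase that comes to 9.0 kcal/mol. Beside it stands a barrier above the complex of the two partners, in electronic energy at ωB97M-V/def2-TZVP//B3LYP-D3(BJ)/def2-SVP in the gas phase that comes to 9.2 kcal/mol.

How far have the forming and breaking bonds come, taken over all three? At the transition state the three forming and breaking bonds stand, on average, at 28% of their change in bond order; under 40% counts as early and over 60% as late, so it is early; the per cent of the stretch measures something else, the place on the way.

H4 passes from O4 to O2. Does either of its two bonds stand ahead of the other at the transition state? At the transition state, O2-H4 and O4-H4 are about equally far along. And along the way, does one of them move while the other waits? Along the path O2-H4 and O4-H4 change together.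

What is left of O4-H4, and what has become of C5-O4 and O2-H4, at the close of the stretch? 100% into the stretch of the path in which the bonds change, the electronic energy at B3LYP-D3(BJ)/def2-SVP in the gas phase stands at 25.1 kcal/mol below the complex of the two partners; C5-O4 is 1.43 Å long (bond order 0.93), O2-H4 is 0.98 Å long (0.82), O4-H4 is 2.03 Å long (0.05). For the step as a whole there is a reaction energy between the minima at the two ends of the path, in electronic energy at B3LYP-D3(BJ)/def2-SVP in the gas phase that comes to -26.7 kcal/mol.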